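In `C[S@:8]([CH2:1][CH3:6])=[N:2]S(=O)(=O)c1ccccc1>>[CH2:6]=[CH2:1].C[S:8][NH:2]S(=O)(=O)c1ccccc1` one bond has to be made and two broken: H6-N2 forms when N2 takes H6 off C6, H6-C6 breaks, and C1-S8 breaks in the same step. The starting molecule is a sulfilimine with a double bond from S8 to N2, and S8 is drawn as a stereocentre. Besides N2, S8 bears a methyl group and an ethyl group made up of C1 and C6. C1, the methylene carbon, is bonded to S8, and C6 is the end methyl carbon that holds H6. N2 bears a benzenesulfonyl group, attached through its sulfur, which also carries a phenyl ring and two oxygens. One molecule goes in and two come out. C6-C1 rises to a double bond, and these two carbons leave as ethylene. The other product is a sulfenamide: N2 now bears the former H6, the link from S8 to N2 is a single bond, and the two neighbours of S8 are the methyl group and N2.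

We have computed 40 reactions of this reaction's class ourselves and counted them into a card (a summary in numbers, counted over reactions of one class); as drawn, each of them is a syn elimination of a sulfilimine over five centres, the nitrogen taking the beta hydrogen, giving an alkene and a sulfenamide; without exception they start from an N-acylsulfilimine with an ethyl group or a tert-butyl group on sulfur, or an N-sulfonylsulfilimine with an ethyl group or a tert-butyl group on sulfur. A barrier counts from the minimum at the reactant end of the path; all energies are electronic, at ωB97M-V/def2-TZVP//B3LYP-D3(BJ)/def2-SVP in the gas phase. From 30.0 kcal/mol to 35.7 kcal/mol run the middle eight tenths of the card's barriers; the median of all is 33.9 kcal/mol. The card's test on itself: each member is left out in turn and given the median of the others; the mean absolute error is 1.7 kcal/mol, and 70% of the estimates lie within two kcal/mol. The estimate for this reaction is 33.7 kcal/mol: the median of the members beside it. The calculation on this reaction itself puts the barrier at 34.2 kcal/mol. Among the card's barriers this one lies inside the span that holds eight of ten. The estimate stands 0.5 kcal/mol too low, which is smaller than the 1.7 kcal/mol that the card errs by on the mean. At the saddle point, H6-N2 measures 1.40 Å to 1.47 Å in eight of ten of the card's reactions, 1.43 Å by the card's estimate and 1.43 Å in the calculation; H6-C6 measures 1.25 Å to 1.30 Å in eight of ten of the card's reactions, 1.28 Å by the card's estimate and 1.28 Å in the calculation; C1-S8 measures 2.39 Å to 2.55 Å in eight of ten of the card's reactions, 2.41 Å by the card's estimate and 2.40 Å in the calculation.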